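What has to change in `C[C:4]1(C)[C:3](=O)[O:5][C@@H:6]1c1ccncc1>>C[C:4](C)=[CH:6]c1ccncc1.O=[C:3]=[O:5]`, and how far does the barrier of this step depend on the calculation behind it?

Start with the bonds: C4-C3 and C6-O5 have to break, and C4-C6 and O5-C3 each rise to a double bond. Both pairs that gain a double bond are joined by a single bond in the reactant, so no two atoms meet that were apart. As drawn, from left to right, this step is a loss of carbon dioxide from a beta-lactone ([2+2] cycloreversion to an alkene).

Now read the reactant atom by atom. It holds a four-membered ring made of C3, C4, C6 and O5. C3 is the carbonyl carbon of that ring: it carries one oxygen outside the ring by a double bond, O5 inside the ring by a single bond, and no hydrogen. C4 is a quaternary carbon with two methyl groups, and its other two bonds run to C3 and C6. O5 is the ring oxygen, bonded to C3 and C6 alone. C6 carries one hydrogen and a pyridine ring, attached through the ring carbon opposite the nitrogen, and it is the one stereocentre of the molecule. No atom bears a formal charge as drawn, and no bond of the pyridine ring changes in this step.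

Two molecules leave the step. One is an alkene: the new double bond C4-C6 has two methyl groups on C4, and one hydrogen and the pyridine ring on C6, and the stereocentre is gone. The other is carbon dioxide, in which C3 now bears two double bonds to oxygen, one of them to O5.

Electronic energies in the gas phase, barriers from the reactant at its lowest located minimum; both levels on geometries from B3LYP-D3(BJ)/def2-SVP. Between M06-2X/def2-TZVP and ωB97M-V/def2-TZVP this step's barrier moves by -0.6 kcal/mol: from 46.3 kcal/mol to 45.7 kcal/mol. Over 166 steps of the class, computed alike, that change has a median of -0.6 kcal/mol; its middle eight tenths run from -1.2 kcal/mol to 0.0 kcal/mol: this step lies inside that span. A next step of this class computed alike: its barrier at M06-2X/def2-TZVP plus the class's median, give or take 0.6 kcal/mol, is what to expect at ωB97M-V/def2-TZVP: it held in eight of ten or more of these steps. For this step the sum is 45.7 kcal/mol and the barrier at ωB97M-V/def2-TZVP 45.7 kcal/mol: 0.0 kcal/mol apart, within the allowance.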